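`N[CH2:9][NH:1][CH:7]=O`

The ring of atoms in which the bonds change has four members at the saddle point, H9, C9, N1 and C7, in the reaction drawn as `N[CH2:9][NH:1][CH:7]=O>>[H]/[N:1]=[CH:9]\N.O=[CH2:7]`. A class here gathers steps in which the same bonds change; in this step a carbon-hydrogen bond forms, a carbon-hydrogen bond breaks, a carbon-nitrogen bond breaks and a carbon-nitrogen single bond becomes a double bond; its fellow members are steps that start from one molecule, from two public data sets, recomputed here. The sorting looks at the changing bonds and at which of them share an atom, at nothing beyond in the molecule; the members hold up to 10 non-hydrogen atoms. The reactant is one open chain: an amino group on the carbon C9, C9 joined to the nitrogen N1, and N1 joined to the formyl carbon C7. C9 carries two hydrogens, one of them H9, besides the amino group. N1 carries one hydrogen and stands between C9 and C7, as the nitrogen of an amide. C7 carries its own hydrogen and a doubly bonded oxygen, with N1 as its third neighbour. The drawn reactant has no ring. Each of N1, C7 and C9 holds no formal charge, and neither does any other atom of the drawing. C9-H9 breaks and C7-H9 forms, on the two carbons of the chain. N1-C7 breaks, which cuts the chain in two. C9-N1 rises to a double bond. Two molecules result: formaldehyde, where C7 now bears the former H9, its own hydrogen and the oxygen; and formamidine, where C9 bears the amino group, one hydrogen and the new double bond to N1, and N1 bears one hydrogen. The two barriers are taken from the minimum at the reactant end of the path; one level serves throughout, B3LYP-D3(BJ)/def2-SVP, for geometries and harmonic frequencies too; free energies are for an ideal gas at 1 atm, 298.15 K; in this class one molecule passes through the saddle point. Three terms lead from the electronic barrier to the free energy of activation: zero-point energy, thermal enthalpy, and minus the temperature times the entropy, each as a change. A correction of -2.4 kcal/mol leads from this step's barrier of 68.1 kcal/mol in electronic energy to 65.7 kcal/mol in free energy. Over 83 counted steps of the class: a median correction of -3.5 kcal/mol, -5.1 kcal/mol to -2.4 kcal/mol for four in five; this step's correction lies at the upper end of that range. To estimate a further step of this class, take 3.5 kcal/mol off its electronic barrier and expect to be within 1.6 kcal/mol, as for at least four in five counted steps. On this step the rule predicts 64.6 kcal/mol, the calculation finds 65.7 kcal/mol, 1.1 kcal/mol away, inside the margin.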